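I start with the drawn structures. In `N[CH2:2][CH:8](O)[OH:3]`, C8 carries two oxygens: a hydroxyl group and O3, which holds H3. Next to C8 sits C2, a methylene carbon with an amino group. In `[H]/[N:4]=[CH:5]\N`, C5 carries an amino group and a double bond to N4. N4 holds one hydrogen of its own.

Now the products. `O[CH:8]=[O:3]` has C8 doubly bonded to O3. `N[CH:5]([NH2:4])[CH2:2]N` has C2 bonded to C5, and N4 now holds the former H3. I can list the changes from that. C2-C5 forms. H3-N4 forms. C8-C2 breaks. O3-H3 breaks. C8-O3 rises to a double bond. C5-N4 drops to a single bond. All six changes belong to the same step.

The saddle point of this step and the minima on both sides were optimised at B3LYP-D3(BJ)/def2-SVP. At the saddle point, the reacting atoms form a ring of six atoms. Every other level here is a single point on those geometries.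

So what is open? How high is the barrier at each level? What does the reaction energy come to? How far does each barrier sit from the one at the geometry's own level?

I need energies now. Energies are given in electronic energy at B3LYP-D3(BJ)/def2-SVP in the gas phase, unless something else is named, and a barrier is counted from the separated molecules. I begin with the geometry's own level. The step carries a 43.9 kcal/mol barrier in electronic energy above the separated molecules at B3LYP-D3(BJ)/def2-SVP in the gas phase. For the whole reaction, I have a -8.4 kcal/mol reaction energy in electronic energy between the separate, relaxed molecules of the two sides at B3LYP-D3(BJ)/def2-SVP in the gas phase.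

Next I take B3LYP/def2-SVP. This single point yields a 51.1 kcal/mol barrier in electronic energy above the separated molecules at B3LYP/def2-SVP//B3LYP-D3(BJ)/def2-SVP in the gas phase. The two sides of the reaction come out with a -7.6 kcal/mol reaction energy in electronic energy between the separate, relaxed molecules of the two sides at B3LYP/def2-SVP//B3LYP-D3(BJ)/def2-SVP in the gas phase. I note the shift: in electronic energy in the gas phase, the change from B3LYP-D3(BJ)/def2-SVP to B3LYP/def2-SVP//B3LYP-D3(BJ)/def2-SVP raises the barrier, counted from the separated molecules, by 7.3 kcal/mol.

I move on to the next level. Here the step has a 55.2 kcal/mol barrier in electronic energy above the separated molecules at M06-2X/def2-TZVP//B3LYP-D3(BJ)/def2-SVP in the gas phase. The reaction comes with a -7.0 kcal/mol reaction energy in electronic energy between the separate, relaxed molecules of the two sides at M06-2X/def2-TZVP//B3LYP-D3(BJ)/def2-SVP in the gas phase. I note this shift as well: in electronic energy in the gas phase, the change from B3LYP-D3(BJ)/def2-SVP to M06-2X/def2-TZVP//B3LYP-D3(BJ)/def2-SVP raises the barrier, counted from the separated molecules, by 11.4 kcal/mol.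

One level remains. The calculation gives a 55.1 kcal/mol barrier in electronic energy above the separated molecules at ωB97M-V/def2-TZVP//B3LYP-D3(BJ)/def2-SVP in the gas phase. For the reaction, I write down a -8.5 kcal/mol reaction energy in electronic energy between the separate, relaxed molecules of the two sides at ωB97M-V/def2-TZVP//B3LYP-D3(BJ)/def2-SVP in the gas phase. The last shift completes my list: in electronic energy in the gas phase, the change from B3LYP-D3(BJ)/def2-SVP to ωB97M-V/def2-TZVP//B3LYP-D3(BJ)/def2-SVP raises the barrier, counted from the separated molecules, by 11.3 kcal/mol.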